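Which bonds change in the step `C[C:9](C)=[O+:7][O-:3]>>C[C:9]1(C)[O:7][O:3]1`, and what does its reaction energy come to?

As drawn, from left to right, this step is a closure of a carbonyl oxide to a dioxirane.

The bond to be made is C9-O3, a new bond between the central carbon and the terminal oxygen. C9-O7, drawn double on the left, drops to a single bond on the right, and no drawn connection between two atoms has to be cut. The molecule on the left is the carbonyl oxide of acetone, an open chain in which O3 hangs from C9 through O7. It is neutral overall and is drawn with separated formal charges, plus on O7 and minus on O3. The molecule on the right is dimethyldioxirane, a three-membered ring of C9, O7 and O3, drawn with no formal charge on any atom. Counted by bonds in the drawing, O3 goes from one bond to two and O7 from three bonds to two, while C9 has four on each side. C9 carries two methyl groups, and no hydrogen sits on any of these three atoms.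

The class is one in which one molecule becomes another; each reaction energy is the difference between the reactant and the product, each at its lowest located minimum: what the product side has, less what the reactant side has; everything here is at B3LYP-D3(BJ)/def2-SVP in the gas phase, the geometries and harmonic frequencies too. The correction of this step is +0.6 kcal/mol: its reaction energy is -18.7 kcal/mol in electronic energy and -18.1 kcal/mol with zero-point energy. The correction is a change in zero-point energy, the energy that every vibration keeps even at absolute zero: as many molecules leave as entered, and what changes is how stiff the vibrations are. Whatever the class, over 17,607 computed steps in which one molecule becomes another, the largest with 26 non-hydrogen atoms, the median of the corrections is 0.0 kcal/mol and four in five fall between -0.9 kcal/mol and +1.9 kcal/mol; without a class to go by, the rule by the count of molecules gives the estimate: the electronic reaction energy itself, with a margin of 1.9 kcal/mol. In this one class 32 steps are counted: median correction +0.6 kcal/mol, four fifths of them between +0.3 kcal/mol and +0.8 kcal/mol; this step's own correction lies inside that range. With the class known, add 0.6 kcal/mol to a further step's electronic reaction energy to get the one with zero-point energy, with a margin of 0.3 kcal/mol, and at least four in five of the counted corrections lie that near the median; such a margin covers the correction alone and says nothing of how accurate either reaction energy is. On this step the rule by the count of molecules adds nothing: -18.7 kcal/mol against -18.1 kcal/mol computed, 0.6 kcal/mol apart, inside the count's margin of 1.9 kcal/mol. With the class's median, -18.7 kcal/mol plus 0.6 kcal/mol, the estimate for this step, -18.1 kcal/mol, meets the computed value to the tenth; here the class's rule comes nearer.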